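`Br[c:3]1o[cH:8][cH:1][cH:7]1.C[N:9]=[O:6]`

Reading the drawing: C3 carries the bromine, sits beside the ring oxygen and is bonded to C7. C8 stands on the other side of that ring oxygen and carries one hydrogen, and C1 and C7, the two carbons between C3 and C8, carry one hydrogen each. So the bromine is the one substituent on this ring, and it sits right on a reacting carbon. In the other molecule, N9 carries a methyl group and is double-bonded to O6, and O6 carries nothing else.

The molecules, for the record: `Brc1ccco1` is a furan, a ring of five atoms with one oxygen, and `CN=O` is nitrosomethane. With labels, the whole reaction is `Br[c:3]1o[cH:8][cH:1][cH:7]1.C[N:9]=[O:6]>>C[N:9]1[C@@:3]2(Br)O[C@H:8]([CH:1]=[CH:7]2)[O:6]1`.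

What happens at the atoms: two bonds form, C3-N9 and C8-O6, in the same step. Nothing breaks outright. In that same step C3-C7 drops to a single bond, C1-C8 drops to a single bond, C7-C1 rises to a double bond and N9-O6 drops to a single bond. At the transition state the reacting atoms C3, C7, C1, C8, O6 and N9 form a ring of six atoms, and this is the endo path.

The product is `C[N:9]1[O:6][C@H:8]2[CH:1]=[CH:7][C@:3]1(Br)O2`, a bicycle. Three links now join C3 and C8: the old ring oxygen on its own, the C7 and C1 pair with its double bond, and the N9 and O6 pair. The bromine stays on C3, which is now bonded to bromine, N9, C7 and the bridging oxygen and has no hydrogen. The methyl group stays on N9, which sits between C3 and O6. C8 keeps its hydrogen and is bonded to the bridging oxygen, O6 and C1.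

34 reactions that we have computed ourselves make up a card of this reaction's class: each, as drawn, a hetero-Diels-Alder reaction of a diene with a heterodienophile, each with a path that joins its two ends; all of them are computed here along the path that takes the endo approach, form pairings other than those of a cyclopentadiene, a furan, butadiene, a 1-substituted open-chain diene or a 2-substituted open-chain diene with an aliphatic aldehyde, and have 7 to 9 non-hydrogen atoms in all. Energies are electronic energies at ωB97M-V/def2-TZVP//B3LYP-D3(BJ)/def2-SVP in the gas phase; a barrier counts from the separated molecules. From 11.8 kcal/mol to 19.4 kcal/mol run the middle eight tenths of the card's barriers; the median of all is 13.6 kcal/mol. As an estimate for a member left out, the median of the others has a mean absolute error of 2.8 kcal/mol; for 59% of the members it lies within two kcal/mol. Left out in its turn, this reaction is given 13.5 kcal/mol. Its calculated barrier is 18.4 kcal/mol. Against the card's middle eight tenths this barrier lies inside the span. The estimate is 4.9 kcal/mol too low; this miss is larger than the card's mean error, 2.8 kcal/mol. At the saddle point, C3-N9 measures 1.66 Å to 1.97 Å in eight of ten of the card's reactions, 1.93 Å by the card's estimate and 1.60 Å in the calculation; C8-O6 measures 2.06 Å to 2.64 Å in eight of ten of the card's reactions, 2.57 Å by the card's estimate and 2.07 Å in the calculation. By how far its bonds have changed, this is a late transition state.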